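Here is the step: `C1(C)(Oc2c(C=C1)[c:3](c(C1=NN(c3ccccc3)[C@@H](c3ccc(Cl)cc3)C1)cc2)[O-:7])C.[CH3:6][Cl:4]>>C1[C@@H](N(N=C1c1[c:3](c2C=CC(C)(C)Oc2cc1)[O:7][CH3:6])c1ccccc1)c1ccc(cc1)Cl.[Cl-:4]`

The drawing shows a displacement of halide from an alkyl halide by an aryloxide.

The forecaster pictured O7 reaching C6 from the back. I pause to read the drawing myself. The substrate carries O7 as a negatively charged oxygen on ring carbon C3. The chloromethane brings C6 and Cl4. One bond forms, O7-C6, and one breaks, C6-Cl4. Chloride leaves as the second product. I commit to that reading and move on.

What is the barrier? I follow the forecaster's reasoning, one step at a time. The forecaster reasoned that a bare anion meeting a polar molecule would gain strong attraction. It judged this aryl oxide to be a weak nucleophile when bare. The forecaster thought the charge would spread into the ring and on into the carbon-nitrogen double bond ortho to the oxygen. It reasoned that the large framework would stabilise the anion and that part of this gain would be lost at the saddle point. It concluded that the electronic energy of the saddle point would lie above the separate molecules. It assumed that joining two molecules would add a further cost in free energy. It expected those two costs to make up the barrier.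

What about the lengths? The forecaster expected a reaction that released only moderate energy. It inferred a fairly central transition state. So C6-Cl4 should stretch from its normal length, and O7-C6 should stay well beyond a finished ether bond.

I leave the forecast there and turn to the calculation. I fix the terms for every energy: barriers start from the separated molecules, as gas-phase free energy (298 K and 1 atm, low modes after Grimme), except where stated.

Both geometries and energies are those of a neural network potential, OrbMol v2.

Now the height. For this step the computation finds a 23.7 kcal/mol barrier. The blind guess of 16.0 kcal/mol for the barrier was 7.7 kcal/mol too low. The barrier is that of one starting conformer.

What separates the two sides of the step? The step carries a 12.5 kcal/mol reaction energy, between the separated, relaxed molecules of both sides. At this level and on that footing the step is uphill, so the guess that it would release energy did not hold.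

Now I look at the bonds, with one definition in place: Wiberg bond orders and charges were computed with GFN2-xTB. The computation gives O7-C6 with a bond order of 0.44 at the saddle point and C6-Cl4 with a bond order of 0.42. I also check the bond from the ring to the oxygen, and I find C3-O7 with a bond order of 1.27.

Where has the charge gone? The substrate has given up charge at the transition state, and the chloromethane has taken up charge at the saddle point.

The breaking bond gets measured next. The calculation sets a C6-Cl4 distance of 1.80 Å in the path's first minimum against a C6-Cl4 distance of 2.33 Å in the transition state. The forecast of 2.16 Å for C6-Cl4 ended up 0.17 Å too short.

I turn to the forming bond. Here I put an O7-C6 distance of 1.44 Å in the path's last minimum beside an O7-C6 separation of 1.92 Å in the transition state. The guess of 1.95 Å for O7-C6 was 0.03 Å too long. The potential imitates ωB97M-V in def2-TZVPD. In a polar solvent, which stabilises the halide ion, such an alkylation as a rule runs downhill; the uphill reaction energy holds for the gas phase.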